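Take the reaction as drawn: `O=[C:8]=[CH:2]C(F)(F)F.CC(C(C)C)=[C:6]=[O:9]>>C/C(C(C)C)=[C:6]1\[C@H:2](C(F)(F)F)[C:8](=O)[O:9]1`. What sits on the reacting atoms? C2 carries a trifluoromethyl group and one hydrogen, and it is doubly bonded to C8, which is doubly bonded to its own oxygen. That molecule, `O=[C:8]=[CH:2]C(F)(F)F`, is a ketene. Its partner, `CC(=[C:6]=[O:9])C(C)C`, is a ketene as well: C6 is doubly bonded to O9 on one side and, on the other, to a carbon bearing a methyl group and an isopropyl group. The step drawn here, read from left to right, is a [2+2] cycloaddition of two ketenes to a 4-alkylidene beta-lactone (the diketene type). What is new on the product side? C2-C6 forms, a carbon-carbon bond between the carbon with the trifluoromethyl group and the central carbon of the other ketene. C8-O9 forms too, and it ties the central carbon of the trifluoromethyl ketene to the oxygen of the other. And the old double bonds? C2-C8 drops to a single bond, and C6-O9 drops to a single bond. The product, `C/C(=[C:6]1/[O:9][C:8](=O)[C@H:2]1C(F)(F)F)C(C)C`, is a four-membered ring of C2, C6, O9 and C8, in that order, with an exocyclic double bond at C6. What sits on the ring now? C8 is the lactone carbonyl carbon, O9 is the ring oxygen, and C2 is a stereocentre with four different neighbours: hydrogen, the trifluoromethyl group, C6 and C8.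

The two levels differ in how the energy is computed, not in the structures: the geometries are those of B3LYP-D3(BJ)/def2-SVP; a reaction energy is the difference between the separate, relaxed molecules of the two sides; all energies are electronic energies in the gas phase. At M06-2X/def2-TZVP this step's reaction energy is -29.2 kcal/mol; at ωB97M-V/def2-TZVP it is -31.1 kcal/mol: a shift of -1.9 kcal/mol. In this class, with 134 steps counted, the median shift is -1.9 kcal/mol, with eight of ten between -2.5 kcal/mol and -1.3 kcal/mol; among those counted, this step lies inside that span. For a further step in this class, the reaction energy at ωB97M-V/def2-TZVP is estimated as the one at M06-2X/def2-TZVP less 1.9 kcal/mol; 0.6 kcal/mol is the margin, as far as that span reaches from the median; the margin is on the shift between the two levels alone, not on how accurate either level is. Worked on this step, -29.2 kcal/mol less 1.9 kcal/mol makes -31.1 kcal/mol: the value at ωB97M-V/def2-TZVP, to the tenth.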